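`C1(C(=O)/C(=C\c2[cH:7][n:3](-[c:4]3[c:2](C(F)(F)F)ccc[cH:6]3)[c:1](n2)[CH3:8])NC=1C)C(OCC)=O`

An imidazole ring and a benzene ring are joined by the single bond N3-C4 in `C1(C(=O)/C(=C\c2[cH:7][n:3](-[c:4]3[c:2](C(F)(F)F)ccc[cH:6]3)[c:1](n2)[CH3:8])NC=1C)C(OCC)=O` (compound P), and a methine bridge links the imidazole to a pyrrolone ring carrying an ethyl ester and a methyl group. In `c1(F)ccc(cc1)C(=O)Nc1n[cH:16][c:9]([n:10]1[CH3:11])-[c:14]1[c:15]([N+:12](=[O:18])[O-])ccc[cH:19]1` (compound Q), an imidazole ring and a benzene ring are joined by the single bond C9-C14, and an amide on the imidazole leads to a benzene ring with a fluorine atom. Each shows the passage of two joined aromatic rings through a common plane. In each, a carbon of the benzene ring stands on the axis, C4 and C14 respectively, and that ring carries one group on a neighbouring carbon. The imidazole atom on the axis differs: in compound P it is the ring nitrogen N3, bonded to C1, C7 and C4, and in compound Q it is the ring carbon C9, bonded to N10, C16 and C14. The molecules differ in more than the groups next to the axis. The pyrrolone bridge of compound P and the amide of compound Q each attach at an imidazole carbon outside the axis. The neural network potential OrbMol v2 provided both energies and geometries. We take compound P first. Next to the axis of compound P, C1 bears a methyl group, C7 bears a hydrogen, C2 bears a trifluoromethyl group and C6 bears a hydrogen. In the flat form of compound P C1 lines up with C6, and C7 with C2. The angle between the two ring planes of compound P is about 85° in the first minimum, 0° in the transition structure and about 85° in the second minimum. Gas-phase electronic energy is meant, measured from the starting minimum. The rotation runs through a saddle point 15.7 kcal/mol above the start for compound P. One starting conformer of each molecule was followed. Where C1 of compound P passes C6, the nearest approach is H8···H6 at 1.95 Å. End minus start of compound P comes to 0.1 kcal/mol, and the two count as level. The potential mimics ωB97M-V in def2-TZVPD. The account of compound Q follows the same order, with the turn now about C9-C14. Of the four atoms beside the axis of compound Q, C15 bears a nitro group, C19 bears a hydrogen, N10 bears a methyl group and C16 bears a hydrogen. At the saddle point N10 of compound Q faces C19 and C16 faces C15. At the saddle point the twist of one ring against the other of compound Q comes to 6°; it is about 90° in the first minimum and about 80° in the second minimum. The torsion N10-C9-C14-C15 of compound Q is 173° at the transition state. C15-N12 of compound Q turns as well on the way. C9-C14 of compound Q is 1.48 Å in the first minimum, 1.47 Å at the transition state and 1.48 Å in the second minimum. The angle C9-C14-C19 of compound Q is 120° in the first minimum, 124° in the transition structure and 119° in the second minimum. The path carries a barrier of 8.6 kcal/mol for compound Q and a barrier of 7.4 kcal/mol for the way back of compound Q. At the transition state, where N10 of compound Q meets C19, H11···H19 is down to 1.98 Å. On the edge where C16 of compound Q faces C15, the closest contact at the saddle point is H16···N12 at 2.32 Å. The second minimum of compound Q sits 1.2 kcal/mol above the first. Each molecule has a single computed transition state here, and others may exist. Both barriers are counted from the first minimum of their own molecule. The barrier of compound P is 7.1 kcal/mol higher than that of compound Q.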